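`CC(=O)c1ccc([N+:5](=[CH2:6])[CH-:10]/[CH:8]=[CH:4]\[CH3:7])cc1`

Notes for later me. Look at what flanks the reacting atoms: C7 is a methyl carbon on the far carbon of the vinyl group, C6 is the methylene end of the ylide, and N5, right next to C6, carries a para-acetylphenyl ring. Here is the step as drawn: `CC(=O)c1ccc([N+:5](=[CH2:6])[CH-:10]/[CH:8]=[CH:4]\[CH3:7])cc1>>CC(=O)c1ccc([N:5]([CH3:6])/[CH:10]=[CH:8]\[CH:4]=[CH2:7])cc1`. The step drawn here, read from left to right, is a [1,6] shift of hydrogen from a methyl group, cis to the dipole on the far carbon of the vinyl group, to the methylene end of a vinyl azomethine ylide, giving an N-methyl-1-aminodiene.

The left-hand molecule is the ylide, with a formal plus charge on N5 and a formal minus charge on C10. The right-hand molecule is an isomer of it, the aminodiene, drawn with no formal charges at all. Counting along the chain from C7 through C4, C8, C10 and N5 to C6 gives six atoms, and H7 is the hydrogen that changes carbon. H7-C7 breaks and H7-C6 forms, the only two bonds drawn as broken or made. The rest of the change is in bond orders as drawn. N5-C6 drops to a single bond, and C6 is now the methyl carbon on nitrogen. C7-C4 rises to a double bond, with C7 as the terminal methylene carbon of the diene. C4-C8 drops to a single bond, and C8-C10 rises to a double bond. The cis drawing appears on each side: C10 and C7 are cis across C4-C8 on the left, and N5 and C4 are cis across C8-C10 on the right. The acetyl group stands para to N5 on the ring.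

Everything here is at B3LYP-D3(BJ)/def2-SVP in the gas phase, the geometries and harmonic frequencies too; in this class one molecule becomes another; each reaction energy is the difference between the reactant and the product, each at its lowest located minimum: what the product side has, less what the reactant side has. This step's reaction energy: -27.0 kcal/mol in electronic energy, -25.7 kcal/mol with zero-point energy; the correction is +1.3 kcal/mol. The correction is a change in zero-point energy, the energy that every vibration keeps even at absolute zero: no molecule is gained or lost here, so the correction reflects stiffer or softer vibrations, not more or fewer of them. Whatever the class, over 17,607 computed steps in which one molecule becomes another, the largest with 26 non-hydrogen atoms, the corrections have their median at 0.0 kcal/mol; -0.9 kcal/mol to +1.9 kcal/mol holds four in five; a step of an unknown class can go by the rule by the count of molecules: its electronic reaction energy alone, with a margin of 1.9 kcal/mol. Taken by itself, this class has 127 counted steps with a median correction of +1.0 kcal/mol, and +0.6 kcal/mol to +1.6 kcal/mol holds four in five; this step lies inside that range. On a further step of the class the estimate of the reaction energy with zero-point energy is its electronic reaction energy plus 1.0 kcal/mol, with a margin of 0.6 kcal/mol (how far that range reaches from its median: at least four in five of the counted steps stay within that margin); the two margins come from how far the corrections scatter; the error of the level itself is in neither; a class whose margin is over half of its median (0.6 kcal/mol on 1.0 kcal/mol) settles the correction's sign in four cases of five and leaves its size between +0.6 kcal/mol and +1.6 kcal/mol: the sign carries over, the amount does not. On this step the rule by the count of molecules adds nothing: -27.0 kcal/mol against -25.7 kcal/mol computed, 1.3 kcal/mol apart, inside the count's margin of 1.9 kcal/mol. The class's rule yields -27.0 kcal/mol plus 1.0 kcal/mol, that is -26.0 kcal/mol, and leaves 0.3 kcal/mol to the computed -25.7 kcal/mol: inside the class's margin of 0.6 kcal/mol; here the class's rule comes nearer.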